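Start with what sits on the reacting atoms. In `C[N-:5][N+:2]#[C:8]C(F)(F)F` the carbon C8 carries a trifluoromethyl group and the nitrogen N5, drawn with a negative charge, carries a methyl group; N2 lies between them with a positive charge. In `CCO[C:7]#[CH:3]` the alkyne carbon C7 bears the ethoxy group and C3 bears only a hydrogen. The bond C8-C3 forms and the bond N5-C7 forms, and the result is `CCOc1cc(C(F)(F)F)nn1C`, a ring of five atoms as drawn.

How high is the climb? The forecaster reasoned that the trifluoromethyl group pulls electron density out of the first molecule. It reasoned that the ethoxy oxygen pushes density toward C3 in the second. The forecaster thought this pairing of ends was the well-suited one, and that the orbitals of the two molecules would lie close in energy. Bending both molecules out of line was expected to cost something, so the forecaster expected a low barrier that was still there to be paid. For the energy released, the forecaster argued that two pi bonds are traded for two sigma bonds. It thought that the new ring would add stabilisation of its own, so a very negative reaction energy was expected.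

A word on bookkeeping comes before any energy: unless something else is named, an energy here is an electronic energy at ωB97M-V/def2-TZVP on geometries from B3LYP-D3(BJ)/def2-SVP in the gas phase, and a barrier is counted from the separated molecules. For this saddle point the calculation finds a barrier in electronic energy above the separated molecules at ωB97M-V/def2-TZVP//B3LYP-D3(BJ)/def2-SVP in the gas phase that comes to 7.4 kcal/mol. On the height of the climb, the blind forecast of 9.0 kcal/mol for the barrier in electronic energy above the separated molecules at ωB97M-V/def2-TZVP//B3LYP-D3(BJ)/def2-SVP in the gas phase lies 1.6 kcal/mol over the calculated value and counts as a hit.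

The same geometries were then given to the other methods, and the barrier in electronic energy above the separated molecules in the gas phase, always with the saddle point and the minima on both sides as optimised at B3LYP-D3(BJ)/def2-SVP, comes to 0.4 kcal/mol at B3LYP-D3(BJ)/def2-SVP, 4.0 kcal/mol at B3LYP-D3(BJ)/def2-TZVP, 4.0 kcal/mol at M06-2X/6-31G(d) and 7.4 kcal/mol at ωB97M-V/def2-TZVP. Seen from the method that supplied the geometries, in electronic energy in the gas phase, the change from B3LYP-D3(BJ)/def2-SVP to B3LYP-D3(BJ)/def2-TZVP//B3LYP-D3(BJ)/def2-SVP raises the barrier, counted from the separated molecules, by 3.6 kcal/mol. Likewise, in electronic energy in the gas phase, the change from B3LYP-D3(BJ)/def2-SVP to M06-2X/6-31G(d)//B3LYP-D3(BJ)/def2-SVP raises the barrier, counted from the separated molecules, by 3.6 kcal/mol.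

The far side of the step is a -125.9 kcal/mol reaction energy in electronic energy between the separate, relaxed molecules of the two sides at ωB97M-V/def2-TZVP//B3LYP-D3(BJ)/def2-SVP in the gas phase. The blind forecast of -85.0 kcal/mol for the reaction energy in electronic energy between the separate, relaxed molecules of the two sides at ωB97M-V/def2-TZVP//B3LYP-D3(BJ)/def2-SVP in the gas phase lies 40.9 kcal/mol over the calculated value.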